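In `[F:6][C:9][F:1].CC(C)(C1CC1)[C:4]#[CH:8]>>CC(C)(C1CC1)[C:4]1=[CH:8][C@@:9]1([F:6])[F:1]`, the carbene carbon C9 carries two fluorine atoms, F1 and F6, and no other substituent. Its partner is a terminal alkyne: C8 bears a single hydrogen, and C4 bears a carbon that holds two methyl groups and a cyclopropyl group and has no hydrogen of its own. The step drawn here, read from left to right, is an addition of a singlet carbene to an alkyne (a cyclopropene forms). Two bonds form, C9-C8 and C9-C4, and both end at the one carbon of the carbene. C8-C4, a triple bond in the alkyne, is a double bond in the product. In the new ring, C9 is the saturated member and C4 and C8 are the alkene carbons. The two ends of that double bond differ as drawn: one has the hydrogen, the other the carbon with the two methyl groups. The product holds two three-membered rings, the new one and the cyclopropyl group, and the carbon with the two methyl groups links them. Each barrier stands above the separated molecules; nothing was optimised in a solvent model: the gas-phase geometries are kept, and the energy in such a model is computed on them as they are; one level serves throughout, B3LYP-D3(BJ)/def2-SVP, and the energies are electronic. For this step the calculation gives a barrier of 6.0 kcal/mol in the gas phase and of 7.3 kcal/mol in a conductor-like polarizable continuum model of acetonitrile, and the shift is +1.3 kcal/mol. Across the 101 steps counted in this class, the shift of the barrier has +1.3 kcal/mol as its median and +0.9 kcal/mol to +1.7 kcal/mol as the span of eight in ten; this step, itself counted, lies within that span. For a further step that belongs to this class, the barrier in the gas phase plus 1.3 kcal/mol serves as the estimate of the one in the conductor-like model of acetonitrile; that estimate has a margin of 0.4 kcal/mol (so far does the span reach from its median); that margin is on the change of medium alone. Put to this step, the rule gives 6.0 kcal/mol plus 1.3 kcal/mol, or 7.3 kcal/mol: to the tenth the barrier computed in the conductor-like model of acetonitrile; without the 1.3 kcal/mol of the rule the gap is 1.3 kcal/mol.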